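How do I read this step from its drawing, atom by atom?

Start from the groups around the reacting atoms in `CS[C@@H]1C[C@@H:5]2[CH:1]=[CH:3][C@H:8]1[N:4]=[N:2]2>>CS[C@@H]1C[CH:5]=[CH:1][CH:3]=[CH:8]1.[N:2]#[N:4]`: C8 is bonded to a ring carbon that bears a methylthio group, and C5 is bonded to a methylene carbon, which is in turn bonded to that same sulfur-bearing carbon. As drawn, from left to right, this step is a retro-Diels-Alder loss of dinitrogen from the bicyclic adduct of an azine and an alkene.

On the left stands one molecule, `CS[C@@H]1C[C@@H:5]2[CH:1]=[CH:3][C@H:8]1[N:4]=[N:2]2`. Its two bridgehead carbons are C5 and C8, each with one hydrogen. Three bridges link them: N2 and N4, joined by a double bond; C1 and C3, also joined by a double bond, each with one hydrogen; and the pair of saturated carbons already named. The sulfur there carries a methyl group as its second partner.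

On the right stand two molecules. One is `CS[C@H]1C=CC=CC1`, a cyclohexadiene whose only saturated carbons are that same pair. The other is `N#N`, dinitrogen.

Two bonds are gone on the product side: C5-N2 breaks, and N4-C8 breaks. Between the nitrogens, N2-N4 rises to a triple bond. In the carbon ring, C5-C1 rises to a double bond, C8-C3 rises to a double bond, and C3-C1 drops to a single bond.

By reaction energy is meant the difference between the separate, relaxed molecules of the two sides; electronic energies in the gas phase are used throughout; both levels are run on one set of geometries, from B3LYP-D3(BJ)/def2-SVP. This step's reaction energy reads -41.7 kcal/mol at B3LYP/def2-SVP and -37.8 kcal/mol at B3LYP-D3(BJ)/def2-SVP: a shift of +3.9 kcal/mol. In this class, with 538 steps counted, the median shift is +5.4 kcal/mol, with eight of ten between +4.8 kcal/mol and +5.9 kcal/mol; this step, one of those counted, lies under that span. For a further step of this class, the reaction energy at B3LYP-D3(BJ)/def2-SVP is estimated as the one at B3LYP/def2-SVP plus 5.4 kcal/mol; 0.6 kcal/mol is the margin, that span's farthest reach from its median; the margin tells how well the one level can stand in for the other in this class, not how accurate either is. Applied to this step, the rule turns -41.7 kcal/mol into -36.3 kcal/mol (plus 5.4 kcal/mol); the calculation at B3LYP-D3(BJ)/def2-SVP has -37.8 kcal/mol, a gap of 1.5 kcal/mol, outside the margin.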